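What does one group, changed on a single carbon, do to the barrier and to the transition state of this reaction: `C[CH2:4][OH:5].FC(F)[C:6](C1CC1)=[O:1]>>C[CH:4]=[O:5].FC(F)[C@H:6](C1CC1)[OH:1]`?

Start with the drawing, as you would at the board. The alcohol `C[CH2:4][OH:5]` meets the ketone `[O:1]=[C:6](C(F)F)C1CC1`, and H4 has to move from C4 to C6 while H5 moves from O5 to O1. So H4-C4 and O5-H5 break, H4-C6 and H5-O1 form, C6-O1 drops to a single bond and C4-O5 rises to a double bond.

Now the change. In the ketone above, a difluoromethyl group stands on C6. In the second member, `[O:1]=[C:6](c1ncco1)C1CC1`, an oxazol-2-yl group stands there, a five-membered ring. Everything else stays as drawn. Where does that put the change? Directly on an atom that gains a bond, H4-C6 being the new bond there.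

That leaves you with open questions. What happens to the barrier? Does the hydrogen arriving at C6 respond? Does the other hydrogen, two bonds away from C6 once it lands on O1, respond at all?

Unless the sentence names something else, read every energy as electronic energy at ωB97M-V/def2-TZVP on geometries from B3LYP-D3(BJ)/def2-SVP in the gas phase and every barrier as measured from the separated molecules. As computed, going from the difluoromethyl member to the oxazol-2-yl member raises the barrier in electronic energy above the separated molecules at ωB97M-V/def2-TZVP//B3LYP-D3(BJ)/def2-SVP in the gas phase by 3.3 kcal/mol, from 27.9 kcal/mol to 31.2 kcal/mol.

Next, look inside each transition state. Bond orders are Wiberg bond orders in the IAO basis, at B3LYP-D3(BJ)/def2-SVP. Begin at the changed carbon: how far have H4-C6 and H4-C4 come? The two members are about the same in the mean share of their change in bond order that the four forming and breaking bonds have made, the share of its change in bond order that H4-C6 has made, the share of its change in bond order that H4-C4 has made and the synchronicity, all at the transition state. Within one member, H4-C4 and H4-C6 are about equally far along at the transition state of the oxazol-2-yl member.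

Now move to the oxygens. How far has H5-O1 come? In the computed transition states, the share of its change in bond order that H5-O1 has made at the transition state of the oxazol-2-yl member, 57%, is larger than that at the transition state of the difluoromethyl member, 50%. And the bond H5 leaves? Here the share of its change in bond order that O5-H5 has made at the transition state of the oxazol-2-yl member, 57%, is larger than that at the transition state of the difluoromethyl member, 49%. How do these two stand against each other? At the transition state of the oxazol-2-yl member, H5-O1 and O5-H5 are about equally far along, and H4-C6, H5-O1, H4-C4 and O5-H5 are about equally far along at the transition state of the difluoromethyl member.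

Where on the path does the saddle point stand? The transition state is central in both members.

And where does the step end? The calculation finds that the reaction energy in electronic energy between the separate, relaxed molecules of the two sides at ωB97M-V/def2-TZVP//B3LYP-D3(BJ)/def2-SVP in the gas phase for the oxazol-2-yl member, 3.3 kcal/mol, is higher than that for the difluoromethyl member, -0.4 kcal/mol.

Last, set the two barriers side by side once again, this time from the geometries themselves: the barrier in electronic energy above the separated molecules at B3LYP-D3(BJ)/def2-SVP in the gas phase for the difluoromethyl member, 18.6 kcal/mol, is lower than that for the oxazol-2-yl member, 23.2 kcal/mol.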